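Notes on a pair. The methoxymethyl member: `Fc1ccc([C:3]#[N+:2][CH2-:7])cc1.COCC[C:6]#[CH:8]>>COCC[C:6]1=[CH:8][CH2:7][N:2]=[C:3]1c1ccc(F)cc1`

The methoxycarbonyloxy member: `Fc1ccc([C:3]#[N+:2][CH2-:7])cc1.COC(=O)OC[C:6]#[CH:8]>>COC(=O)OC[C:6]1=[CH:8][CH2:7][N:2]=[C:3]1c1ccc(F)cc1`

The pair shown is made of two reactions of a single class: from left to right as drawn, a 1,3-dipolar cycloaddition of a nitrile ylide to an alkyne each time.

Same in both: the ylide on the left-hand side. C3 carries the para-fluorophenyl ring and is triple-bonded to N2, N2 has the formal plus charge, and C7 is a methylene end with the formal minus charge. Its partner in each member is a terminal alkyne: C8 carries the hydrogen, C6 carries the chain, and C6-C8 is the triple bond.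

The right-hand side of each member is one molecule with a five-membered ring, made of C3, N2, C7, C8 and C6. Two bonds are new there: C3-C6 and C7-C8. No bond breaks. C6-C8 is drawn as a ring double bond now, the ylide's carbon-nitrogen triple bond has become a ring double bond as well, and the formal charges are gone.

The one change between the members is the group at the end of the chain on C6. In both, C6 is bonded to a methylene carbon. In the methoxymethyl member, that methylene carries the methoxymethyl group: a second methylene, then the oxygen of a methoxy. In the methoxycarbonyloxy member, it carries the methoxycarbonyloxy group: an oxygen, then a carbonyl carbon, then a methoxy. On either side of the arrow the changed group sits one methylene away from C6, on no atom whose bonds change. C6 is an alkyne carbon on the left-hand side and a ring carbon on the right-hand side.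

Structures are not part of the comparison: reactants and products are those of B3LYP-D3(BJ)/def2-SVP, and so are the harmonic frequencies; a difference of 1.0 kcal/mol or less is too close to call; above that, the lower reaction energy is the more negative or less positive one; the four reaction energies are computed at B3LYP-D3(BJ)/def2-SVP for the gas phase; a reaction energy is, for both members, the difference between the separate, relaxed molecules of the two sides, left-hand side subtracted from right-hand side; the zero-point-corrected energy of a molecule is its electronic energy together with what its harmonic vibrations hold at absolute zero.

The reaction energies in electronic energy are -90.5 kcal/mol (the methoxymethyl member) and -95.0 kcal/mol (the methoxycarbonyloxy member): the methoxycarbonyloxy member is lower in reaction energy by 4.5 kcal/mol.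

Taken in the zero-point-corrected energy, the reaction energy is -85.0 kcal/mol in the methoxymethyl member's case and -89.4 kcal/mol in the methoxycarbonyloxy member's; the methoxycarbonyloxy member's reaction energy is the lower of the two, by 4.4 kcal/mol.

The difference, the methoxycarbonyloxy member's reaction energy less the methoxymethyl member's, is itself a reaction energy: that of a formal exchange, the methoxycarbonyloxy member's reaction run forwards and the methoxymethyl member's run backwards.

From electronic energy to the zero-point-corrected energy, +5.5 kcal/mol is the shift of the methoxymethyl member's reaction energy and +5.6 kcal/mol that of the methoxycarbonyloxy member's: the difference goes from -4.5 kcal/mol to -4.4 kcal/mol, a change of 0.1 kcal/mol.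

For 175 pairs from 187 reactions of the class, this change of the kind of energy shifts a reaction energy by 5.7 kcal/mol and the difference within a pair by 0.1 kcal/mol, median sizes; in eight pairs out of ten the difference changes by at most 0.7 kcal/mol; a lower member is named in electronic energy in 99 pairs; in the zero-point-corrected energy that member stays lower in 93, gives way in none, and the call is too close in 6; that count includes this pair.

If the pair is a new one of this class, the difference in electronic energy is kept as the estimate in the zero-point-corrected energy, with 0.7 kcal/mol either way covering eight cases out of ten; in 93 of the 99 ranked pairs the lower member stays the same; the 0.1 kcal/mol of a difference compares with 5.7 kcal/mol for a reaction energy on its own: at least double; the accuracy of the harmonic treatment is not what these counts test.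

Held against that rule, this pair's difference changes by 0.1 kcal/mol, within the rule's 0.7 kcal/mol; the methoxycarbonyloxy member stays the lower member, in electronic energy and in the zero-point-corrected energy.

How often such an estimate holds was counted on some computed cases of the class; for further cases it may hold less often.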